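`C[CH:3]=[N+:7]=[N-:8].CSC1=CC(=O)[CH:5]=[CH:4]C1=O`

We start at the whiteboard with the ring of five atoms in which the bonds change, C3, N7, N8, C5 and C4, and we write the whole step out beneath it: `C[CH:3]=[N+:7]=[N-:8].CSC1=CC(=O)[CH:5]=[CH:4]C1=O>>CSC1=CC(=O)[C@@H:5]2[N:8]=[N:7][C@H:3](C)[C@@H:4]2C1=O`. The step drawn here, read from left to right, is a 1,3-dipolar cycloaddition of a diazo compound to an alkene.

Let us read the left side slowly. The diazo compound `C[CH:3]=[N+:7]=[N-:8]` has a methyl group and a hydrogen on C3, and its chain runs from C3 through N7 to the terminal N8, with the formal plus charge on N7 and the formal minus charge on N8. Its partner `CSC1=CC(=O)[CH:5]=[CH:4]C1=O` is a six-membered ring with two carbonyl groups and a methylthio group. C4 and C5 are the two ring carbons of the double bond that carries the two hydrogens, and each of them is joined to a carbonyl carbon.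

Now the right side, `CSC1=CC(=O)[C@@H:5]2[N:8]=[N:7][C@H:3](C)[C@@H:4]2C1=O`. Here C3 is bonded to C4, and N8 is bonded to C5, so C3, N7, N8, C5 and C4 stand in one ring, which shares C4-C5 with the six-membered ring. N7 and N8 are drawn with a double bond between them, and C3 still carries its methyl group.

Reading across the arrow, C3-C4 forms and N8-C5 forms, so two new bonds join the partners. C3-N7 drops to a single bond, and C4-C5 drops to a single bond. Two matters stay open for us: the height of the barrier and the place of the transition state on the path.

We fix our conventions on the board. Energies are given in electronic energy at B3LYP-D3(BJ)/def2-SVP in the gas phase and a barrier is counted from the complex of the two partners, unless something else is named. The charges are IAO charges and the bond orders are of Wiberg's kind, in the IAO basis.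

Let us put our fingers on C3-C4 and N8-C5 and walk the path from the reactant end: at 24% of the stretch of the path in which the bonds change, the electronic energy at B3LYP-D3(BJ)/def2-SVP in the gas phase is 8.1 kcal/mol above the complex of the two partners, with C3-C4 at 2.48 Å (bond order 0.15), N8-C5 at 2.45 Å (0.13).

How high is the barrier? The calculation finds a barrier of 11.9 kcal/mol in electronic energy above the complex of the two partners at B3LYP-D3(BJ)/def2-SVP in the gas phase. Right beside it we write a barrier of 12.0 kcal/mol in electronic energy above the complex of the two partners at ωB97M-V/def2-TZVP//B3LYP-D3(BJ)/def2-SVP in the gas phase.

Where does the transition state lie? 45% of the stretch of the path in which the bonds change lies before the transition state. And how far have the two new bonds come there? The two forming bonds have made 35% of their change in bond order at the transition state, on average: by that measure (under 40% early, over 60% late) it is early; where it lies on the way, in per cent of the stretch, is another measure.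

On the descent we read C3-C4 and N8-C5 once more: at 97% of the stretch of the path in which the bonds change, the electronic energy at B3LYP-D3(BJ)/def2-SVP in the gas phase is 13.5 kcal/mol below the complex of the two partners, with C3-C4 at 1.61 Å (bond order 0.91), N8-C5 at 1.66 Å (0.85).

The path goes on beyond the point at 97% of that stretch: the energy there is still 4.1 kcal/mol above the minimum at the product end of the path. The step has a reaction energy of -17.6 kcal/mol in electronic energy between the minima at the two ends of the path at B3LYP-D3(BJ)/def2-SVP in the gas phase. This step's reaction energy is better taken from ωB97M-V/def2-TZVP, which on the same geometries gives -27.7 kcal/mol.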